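`N[C:7](C[C:9](O)(O)[C:5](=O)O)=[O:8]`

I start with the ring: at the saddle point, four reacting atoms, C5, C9, C7 and O8, form it. The step is `N[C:7](C[C:9](O)(O)[C:5](=O)O)=[O:8]>>N[C@@:7]1([O:8][C:5](=O)O)C[C:9]1(O)O`.

I read the reactant. C9 carries two hydroxyl groups and the carboxyl carbon C5. C7 is the amide carbon, double-bonded to O8. One methylene carbon links C7 to C9. Now the product. C9-C7 forms, and this closes a three-membered ring with the methylene carbon. C5-O8 forms. C9-C5 breaks. C7-O8 drops to a single bond. The carboxyl group ends up bonded to O8.

Next, the geometries. The saddle point and the minima on both sides were optimised at B3LYP-D3(BJ)/def2-SVP. The three other levels are single points on those geometries. Two questions are open. How high is the saddle point of this four-atom ring? How far does that number differ from level to level?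

What follows is electronic energy at B3LYP-D3(BJ)/def2-SVP in the gas phase wherever nothing else is named, with each barrier counted from the minimum at the reactant end of the path. I begin at the geometry's own level, where the calculation has a barrier of 80.7 kcal/mol in electronic energy above the minimum at the reactant end of the path at B3LYP-D3(BJ)/def2-SVP in the gas phase. Now the single points, in turn. For this ring, the first yields a barrier of 81.3 kcal/mol in electronic energy above the minimum at the reactant end of the path at B3LYP/def2-SVP//B3LYP-D3(BJ)/def2-SVP in the gas phase. The second brings a barrier of 79.3 kcal/mol in electronic energy above the minimum at the reactant end of the path at M06-2X/def2-TZVP//B3LYP-D3(BJ)/def2-SVP in the gas phase. The third brings a barrier of 82.1 kcal/mol in electronic energy above the minimum at the reactant end of the path at ωB97M-V/def2-TZVP//B3LYP-D3(BJ)/def2-SVP in the gas phase.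

I turn to the product end of the path, with its three-membered ring. The geometry's own level has a 34.1 kcal/mol reaction energy in electronic energy between the minima at the two ends of the path at B3LYP-D3(BJ)/def2-SVP in the gas phase. The first single point yields a 33.1 kcal/mol reaction energy in electronic energy between the minima at the two ends of the path at B3LYP/def2-SVP//B3LYP-D3(BJ)/def2-SVP in the gas phase. The second brings a 30.2 kcal/mol reaction energy in electronic energy between the minima at the two ends of the path at M06-2X/def2-TZVP//B3LYP-D3(BJ)/def2-SVP in the gas phase. The third brings a 33.0 kcal/mol reaction energy in electronic energy between the minima at the two ends of the path at ωB97M-V/def2-TZVP//B3LYP-D3(BJ)/def2-SVP in the gas phase.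

Back to the saddle point. I set each single point against the geometry's own level and keep the same order. I take the first: going from B3LYP-D3(BJ)/def2-SVP to B3LYP/def2-SVP//B3LYP-D3(BJ)/def2-SVP, in electronic energy in the gas phase, moves the barrier, counted from the minimum at the reactant end of the path, by 0.6 kcal/mol, which counts as about the same. On to the second: going from B3LYP-D3(BJ)/def2-SVP to M06-2X/def2-TZVP//B3LYP-D3(BJ)/def2-SVP, in electronic energy in the gas phase, lowers the barrier, counted from the minimum at the reactant end of the path, by 1.4 kcal/mol. And the third: going from B3LYP-D3(BJ)/def2-SVP to ωB97M-V/def2-TZVP//B3LYP-D3(BJ)/def2-SVP, in electronic energy in the gas phase, raises the barrier, counted from the minimum at the reactant end of the path, by 1.4 kcal/mol.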